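`C[N-:3][N+:6]#[C:8]c1ccccc1.[CH2:9]=[O:2]`

As drawn, a methyl group sits on N3, a phenyl ring sits on C8, and N6 stands between those two atoms in `C[N-:3][N+:6]#[C:8]c1ccccc1.[CH2:9]=[O:2]>>C[N:3]1[N:6]=[C:8](c2ccccc2)[O:2][CH2:9]1`. N3 carries the formal negative charge and N6 the formal positive one, while a triple bond ties C8 to N6. In the partner, C9 carries two hydrogens and a double bond to O2, and O2 carries no further group. As drawn, from left to right, this step is a 1,3-dipolar cycloaddition of a nitrile imine to a carbonyl group. C8-O2 forms, N3-C9 forms, N6-C8 drops to a double bond, and O2-C9 drops to a single bond. The five atoms N3, N6, C8, O2 and C9 make up the ring of the product.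

What, then, is meant by the barrier of this step? How high does the saddle point stand in each kind of energy? How far does the figure move from one level of theory to another, and from one medium to another?

To start, the level is ωB97M-V/def2-TZVP//B3LYP-D3(BJ)/def2-SVP in the gas phase and the energies are given in electronic energy, unless something else is named; a barrier is counted from the complex of the two partners. For the bare electronic energy, the calculation arrives at a barrier in electronic energy above the complex of the two partners at ωB97M-V/def2-TZVP//B3LYP-D3(BJ)/def2-SVP in the gas phase that comes to 4.9 kcal/mol. Every figure that comes next belongs to this one saddle point.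

Zero-point energy is the vibrational energy that a molecule retains even in its lowest vibrational state. With that term included, the step has a barrier in electronic energy with zero-point energy above the complex of the two partners at ωB97M-V/def2-TZVP//B3LYP-D3(BJ)/def2-SVP in the gas phase that comes to 5.3 kcal/mol. Going from electronic energy to electronic energy with zero-point energy at B3LYP-D3(BJ)/def2-SVP in the gas phase moves the barrier, counted from the complex of the two partners, by 0.4 kcal/mol, which counts as about the same.

Enthalpy is the next kind of energy. It brings a barrier in enthalpy above the complex of the two partners at ωB97M-V/def2-TZVP//B3LYP-D3(BJ)/def2-SVP in the gas phase that comes to 4.3 kcal/mol. Going from electronic energy to enthalpy at B3LYP-D3(BJ)/def2-SVP in the gas phase moves the barrier, counted from the complex of the two partners, by 0.6 kcal/mol, which counts as about the same.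

Free energy comes after that, and its first form gives a barrier in free energy (harmonic, 1 atm) above the complex of the two partners at ωB97M-V/def2-TZVP//B3LYP-D3(BJ)/def2-SVP in the gas phase that comes to 6.5 kcal/mol. Going from electronic energy to free energy (harmonic, 1 atm) at B3LYP-D3(BJ)/def2-SVP in the gas phase raises the barrier, counted from the complex of the two partners, by 1.6 kcal/mol.

The treatment of the low modes is the next choice. Here the step has a barrier in free energy (low modes after Grimme, 1 atm) above the complex of the two partners at ωB97M-V/def2-TZVP//B3LYP-D3(BJ)/def2-SVP in the gas phase that comes to 6.3 kcal/mol. Going from electronic energy to free energy (low modes after Grimme, 1 atm) at B3LYP-D3(BJ)/def2-SVP in the gas phase raises the barrier, counted from the complex of the two partners, by 1.4 kcal/mol.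

The other standard state brings a barrier in free energy (harmonic, 1 M) above the complex of the two partners at ωB97M-V/def2-TZVP//B3LYP-D3(BJ)/def2-SVP in the gas phase that comes to 6.5 kcal/mol and a barrier in free energy (low modes after Grimme, 1 M) above the complex of the two partners at ωB97M-V/def2-TZVP//B3LYP-D3(BJ)/def2-SVP in the gas phase that comes to 6.3 kcal/mol.

What happens when the structures stay and the method of the energy changes? Keeping the structures of the saddle point and of the minima on both sides as B3LYP-D3(BJ)/def2-SVP gave them, the barrier in electronic energy above the complex of the two partners in the gas phase is 5.4 kcal/mol at B3LYP-D3(BJ)/def2-SVP, 3.5 kcal/mol at PBE0-D3(BJ)/def2-TZVP, 6.7 kcal/mol at ωB97X-D/def2-TZVP and 4.9 kcal/mol at ωB97M-V/def2-TZVP. The two shifts against the geometry's own level come next. Going from B3LYP-D3(BJ)/def2-SVP to PBE0-D3(BJ)/def2-TZVP//B3LYP-D3(BJ)/def2-SVP, in electronic energy in the gas phase, lowers the barrier, counted from the complex of the two partners, by 1.9 kcal/mol, and going from B3LYP-D3(BJ)/def2-SVP to ωB97X-D/def2-TZVP//B3LYP-D3(BJ)/def2-SVP, in electronic energy in the gas phase, raises the barrier, counted from the complex of the two partners, by 1.3 kcal/mol.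

One last question concerns the surroundings of the molecules. Going from the gas phase to a conductor-like polarizable continuum model of acetonitrile at B3LYP-D3(BJ)/def2-SVP, in electronic energy, moves the barrier, counted from the complex of the two partners, by 0.2 kcal/mol, which counts as about the same, and going from the gas phase to the SMD (solvation model based on density) continuum model of acetonitrile at B3LYP-D3(BJ)/def2-SVP, in electronic energy, moves the barrier, counted from the complex of the two partners, by 0.2 kcal/mol, which counts as about the same. Going from the gas phase to a conductor-like polarizable continuum model of toluene at B3LYP-D3(BJ)/def2-SVP, in electronic energy, moves the barrier, counted from the complex of the two partners, by 0.0 kcal/mol, which counts as about the same, and going from the gas phase to the SMD (solvation model based on density) continuum model of toluene at B3LYP-D3(BJ)/def2-SVP, in electronic energy, moves the barrier, counted from the complex of the two partners, by 0.4 kcal/mol, which counts as about the same.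

Beyond the saddle point lies the ring. The geometry's own level has a -50.1 kcal/mol reaction energy in electronic energy between the minima at the two ends of the path at B3LYP-D3(BJ)/def2-SVP in the gas phase. The step ends with a -59.1 kcal/mol reaction energy in electronic energy between the minima at the two ends of the path at ωB97M-V/def2-TZVP//B3LYP-D3(BJ)/def2-SVP in the gas phase.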